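The forecaster thought at once of a sigmatropic shift through a ring of six atoms. What do the drawn structures say? In `C#C[C@H:7]([CH:3]=[CH2:1])[CH2:8][CH:2]=[CH2:6]` the single bond C7-C8 links two allylic carbons, and C7 also bears the ethynyl group. On the way to `C#C/[CH:7]=[CH:3]\[CH2:1][CH2:6][CH:2]=[CH2:8]` C7-C8 breaks and C1-C6 forms between the two terminal alkene carbons. C3-C7 rises to a double bond and so does C8-C2. C1-C3 drops to a single bond, as does C2-C6. One open-chain diene becomes another, and the six reacting atoms meet in a boat.

What would the boat cost? The forecaster reasoned that the boat would bring repulsion between C3 and C2 and eclipsing along the frame. It expected this to add to the barrier.

What would the ethynyl group do? The forecaster reasoned that C7 would take on radical-like character as its bond to C8 stretches. It expected the ethynyl group to spread that character into its own pi system. The forecaster held that the product should be stabilized too, since the ethynyl group would end up conjugated with the new double bond. Both effects were expected to bring the barrier down. The forecaster also expected an entropic price for bringing the open chain into a compact arrangement. From all this it guessed a barrier.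

How long would the two partial bonds be? The forecaster reasoned that the ethynyl group would push the transition state toward a dissociative arrangement. It expected a rather long breaking bond and a forming bond that would be shorter than the breaking one.

Where on the path would the transition state lie? The forecaster expected both bonds to be made and broken to a similar degree, so that the saddle point would stand midway.

Now the calculated geometry. The saddle point shows C1-C6 at 2.37 Å and C7-C8 at 2.31 Å at the transition state. The guess that the forming bond would be shorter than the breaking one did not hold. At the ends of the path the calculation gives C7-C8 measuring 1.56 Å at the reactant end of the path and C1-C6 measuring 1.55 Å at the product end of the path.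

How far has each bond changed? Here charges are IAO charges and bond orders are Wiberg bond orders in the IAO basis, at B3LYP-D3(BJ)/def2-SVP. The calculation gives C1-C6 with a bond order of 0.31 at the transition state and C7-C8 with a bond order of 0.35. In terms of progress, C1-C6 has made 31% of its change in bond order, while C7-C8 has made 63% of its change in bond order. Breaking has thus gone further than forming, whereas the forecaster expected a similar degree for both. As for the sequence, along the path C7-C8 changes before C1-C6, and the path runs in one stage. On average the two forming and breaking bonds stand at 47% of their change in bond order at the transition state.

How high is the saddle point? For what comes next, energies are given in free energy (harmonic, 1 atm) at ωB97M-V/def2-TZVP//B3LYP-D3(BJ)/def2-SVP in the gas phase, unless something else is named, and a barrier is counted from the reactant at its lowest located minimum. The calculation gives a barrier of 43.6 kcal/mol in free energy (harmonic, 1 atm) above the reactant at its lowest located minimum at ωB97M-V/def2-TZVP//B3LYP-D3(BJ)/def2-SVP in the gas phase. For the whole step it gives a reaction energy of -4.6 kcal/mol in free energy (harmonic, 1 atm) between the separate, relaxed molecules of the two sides at ωB97M-V/def2-TZVP//B3LYP-D3(BJ)/def2-SVP in the gas phase.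

What became of each guess? On the height: the blind forecast of 40.0 kcal/mol for the barrier in free energy (harmonic, 1 atm) above the reactant at its lowest located minimum at ωB97M-V/def2-TZVP//B3LYP-D3(BJ)/def2-SVP in the gas phase came out 3.6 kcal/mol too low. On the forming bond: the blind forecast of 2.12 Å for C1-C6 at the transition state came out 0.25 Å too short. On the breaking bond: the forecast of 2.20 Å for C7-C8 came out 0.11 Å too short, which counts as a hit. On the place along the path: the blind forecast that the transition state would be central holds: the transition state is central.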